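The ring of five atoms in which the bonds change takes three atoms from `[N-:4]=[N+:9]=[O:8]`, namely N4, N9 and O8, and two from the alkene `COC[CH:7]=[C:5](C)C`, namely C5 and C7. C5 carries two methyl groups; C7 carries one hydrogen and a methoxymethyl group. The two alkene carbons differ in their groups, and the two ends of the three-atom chain, N4 and O8, differ in their element. Each end can bond to either carbon, and that gives a fork with two pairings.

The methyl-bearing carbon at oxygen path is drawn as `[N-:4]=[N+:9]=[O:8].COC[CH:7]=[C:5](C)C>>COC[C@@H:7]1[N:4]=[N:9][O:8][C:5]1(C)C`. Here O8-C5 forms and N4-C7 forms, and the ring of `COC[C@@H:7]1[N:4]=[N:9][O:8][C:5]1(C)C` runs C5, O8, N9, N4, C7. The methyl-bearing carbon at nitrogen path is drawn as `[N-:4]=[N+:9]=[O:8].COC[CH:7]=[C:5](C)C>>COC[C@@H:7]1[O:8][N:9]=[N:4][C:5]1(C)C`. Here O8-C7 forms and N4-C5 forms, and the ring of `COC[C@@H:7]1[O:8][N:9]=[N:4][C:5]1(C)C` runs C5, N4, N9, O8, C7. In each product the methoxymethyl group stays on C7 and the two methyl groups stay on C5. On each path C5-C7 drops to a single bond, and O8-N9 drops to a single bond. How far has each new bond come at the transition state? How high is each barrier? Do the two products differ in energy?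

The progress of the new bonds is read from their bond orders, and bond orders are Wiberg bond orders in the IAO basis, at B3LYP-D3(BJ)/def2-SVP. In the calculation, for the pairing of O8 with C5 and of N4 with C7, O8-C5 has made 32% of its change in bond order at the transition state of the methyl-bearing carbon at oxygen path, and N4-C7 has made 44% of its change in bond order. The two forming bonds have made 38% of their change in bond order on average. This saddle point has a synchronicity of 0.84 at the transition state of the methyl-bearing carbon at oxygen path. The other pairing joins O8 to C7 and N4 to C5. There, O8-C7 has made 35% of its change in bond order at the transition state of the methyl-bearing carbon at nitrogen path, and N4-C5 has made 44% of its change in bond order. The two forming bonds have made 40% of their change in bond order on average. Its saddle point has a synchronicity of 0.89 at the transition state of the methyl-bearing carbon at nitrogen path. Where do these saddle points lie on their paths? The transition state is early in both paths.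

For the heights, energies are given in electronic energy at ωB97M-V/def2-TZVP//B3LYP-D3(BJ)/def2-SVP in the gas phase and a barrier is counted from the separated molecules, unless something else is named. Side by side, from the methyl-bearing carbon at oxygen path to the methyl-bearing carbon at nitrogen path the barrier in electronic energy above the separated molecules at ωB97M-V/def2-TZVP//B3LYP-D3(BJ)/def2-SVP in the gas phase goes up by 1.9 kcal/mol, from 27.4 kcal/mol to 29.3 kcal/mol. The methyl-bearing carbon at oxygen path is favoured over the methyl-bearing carbon at nitrogen path, of the paths computed.

Does the share of bond change at the saddle points set the two pairings apart? The mean share of their change in bond order that the two forming bonds have made at the transition state of the methyl-bearing carbon at oxygen path, 38%, and that at the transition state of the methyl-bearing carbon at nitrogen path, 40%, are about the same. And the two products? The reaction energy in electronic energy between the separate, relaxed molecules of the two sides at ωB97M-V/def2-TZVP//B3LYP-D3(BJ)/def2-SVP in the gas phase on the methyl-bearing carbon at oxygen path, -16.3 kcal/mol, and that on the methyl-bearing carbon at nitrogen path, -15.4 kcal/mol, are about the same. The geometries carry a pair of barriers of their own: the barrier in electronic energy above the separated molecules at B3LYP-D3(BJ)/def2-SVP in the gas phase on the methyl-bearing carbon at oxygen path, 21.3 kcal/mol, is lower than that on the methyl-bearing carbon at nitrogen path, 23.5 kcal/mol.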